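What barrier, what lengths of the two forming bonds and what position of the transition state belong to the step `O=[N+]([O-])c1cccc([N:5]=[N+:9]=[N-:8])c1.FC(F)(F)C[C:7]#[CH:4]>>O=[N+]([O-])c1cccc(-[n:5]2[n:9][n:8][cH:4][c:7]2CC(F)(F)F)c1`?

On seeing the structures the forecaster thought that the nitro group on the aryl ring would make the azide group more electron-poor. It reasoned that this should lower the unoccupied orbital of that group and improve the match with the triple bond. The barrier should then sit somewhat below that of an unactivated aryl azide.

As drawn, from left to right, this step is a 1,3-dipolar cycloaddition of an azide to an alkyne. Partner A is `[N-:8]=[N+:9]=[N:5]c1cccc([N+](=O)[O-])c1`, which bears N5, N8 and N9, and partner B is `[CH:4]#[C:7]CC(F)(F)F`, which bears C4 and C7. In partner A, N5 carries the aryl ring, N9 is the central nitrogen and N8 is the terminal one. In partner B, C4 is the terminal carbon and C7 carries the methylene group with the trifluoromethyl group behind it. The new bonds are N5-C7 and N8-C4. The product carries a five-membered ring.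

The forecaster judged that the trifluoromethyl group would pull only weakly on the triple bond because a methylene separates it from C7. It expected that group to hinder the approach of N5 to C7, and it reasoned that this would raise the barrier for the orientation drawn. The forecaster judged that this uncatalysed step would be intrinsically demanding. It guessed a barrier above the complex of the two partners from these opposing effects.

The forecaster assumed that the two new bonds would form unequally. It mistook N8 for the most nucleophilic end of partner A, which in an azide is the substituted nitrogen, here N5, and it thought that C4 would be the unhindered end of partner B. N8-C4 should therefore be the shorter contact at the transition state. N5-C7 should be the longer one because that contact would be hindered and, on the mistaken premise about N8, electronically less favourable. The forecaster reasoned that the step would release a great deal of energy. Such a ring closure should have an early transition state, with both forming bonds still distant from their final lengths.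

The calculation now speaks to these items in turn, and its setting comes first. Here the level is B3LYP-D3(BJ)/def2-TZVP//B3LYP-D3(BJ)/def2-SVP in the gas phase, energies are told in electronic energy and a barrier is measured from the complex of the two partners, save where something else is named. Between the frontier orbitals of the two partners, the gap from the HOMO of partner B to the LUMO of partner A at B3LYP-D3(BJ)/def2-SVP, 5.2 eV, is smaller than the gap from the HOMO of partner A to the LUMO of partner B at B3LYP-D3(BJ)/def2-SVP, 7.5 eV. Along the path the bonds change in one stage, and the saddle point carries a single imaginary frequency of 419i cm-1.

The height of that saddle point is the first item. The calculation arrives at a 22.3 kcal/mol barrier above the complex of the two partners, in electronic energy at B3LYP-D3(BJ)/def2-TZVP//B3LYP-D3(BJ)/def2-SVP in the gas phase. The blind forecast of 23.0 kcal/mol for the barrier in electronic energy above the complex of the two partners at B3LYP-D3(BJ)/def2-TZVP//B3LYP-D3(BJ)/def2-SVP in the gas phase proved 0.7 kcal/mol too high, which counts as a hit. For the step as a whole there is a reaction energy of -57.5 kcal/mol between the minima at the two ends of the path, in electronic energy at B3LYP-D3(BJ)/def2-TZVP//B3LYP-D3(BJ)/def2-SVP in the gas phase.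

The geometry of the saddle point comes next. The optimised structure has N5-C7 measuring 2.28 Å at the transition state. The forecast of 2.30 Å for N5-C7 proved 0.02 Å too long, which counts as a hit. The other new contact appears as N8-C4 measuring 2.07 Å. The forecast of 2.15 Å for N8-C4 proved 0.08 Å too long, which counts as a hit. The finished ring then has N5-C7 measuring 1.37 Å at the product end of the path and N8-C4 measuring 1.36 Å.

The remaining question is the position of the transition state. Bond orders are Wiberg bond orders in the IAO basis and charges are IAO charges, at B3LYP-D3(BJ)/def2-SVP. Partner A has taken up 0.05 e of charge at the transition state, and partner B has given up 0.05 e of charge at the transition state. Among the bonds already present stand N9-N8 with a bond order of 2.10 at the transition state and C7-C4 with a bond order of 2.52. The new bonds show N5-C7 with a bond order of 0.24 and N8-C4 with a bond order of 0.35. Put as progress, N5-C7 stands at 20% of its change in bond order, and N8-C4 stands at 26% of its change in bond order. On average the two forming bonds stand at 23% of their change in bond order. The blind forecast that the transition state would be early holds: the saddle point is early.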